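`CO[CH2:6][C:8]1([N+:1](=[O:9])[O-:7])CCCCCC1`

The ring in this reactant has seven members, all of them carbon. One of those ring carbons, C8, bears the nitro group and holds no hydrogen; N1 is the atom bonded to it, with O7 and O9 on nitrogen. The neighbour outside the ring, C6, carries a methoxy group and two hydrogens, and H6 is one of those. As drawn, N1 has a formal plus charge and O7 a formal minus charge. The step: `CO[CH2:6][C:8]1([N+:1](=[O:9])[O-:7])CCCCCC1>>CO[CH:6]=[C:8]1CCCCCC1.[N:1](=[O:9])[OH:7]`. As drawn, from left to right, this step is a five-centre loss of nitrous acid from a nitroalkane.

Reading the two sides against each other: H6-C6 breaks, C8-N1 breaks, H6-O7 forms, and C6-C8 rises to a double bond. The methoxy group stays on C6. The nitrogen leaves with both its oxygens and picks up H6, so the products are the alkene `CO[CH:6]=[C:8]1CCCCCC1` and nitrous acid `O=NO`. Three bonds are in play, and two of them involve the same hydrogen. What is open: how stretched is each one at the saddle point, how far has each come there, and does the hydrogen shift belong to the same event as the loss of nitrogen from C8?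

Lengths next. In the reactant, the two bonds that break start with H6-C6 measuring 1.10 Å at the reactant end of the path and C8-N1 measuring 1.56 Å. The saddle point has 1.33 Å for H6-O7 and 1.31 Å for H6-C6 and 2.39 Å for C8-N1 at the transition state. At the other end of the path, the new bond to oxygen has H6-O7 measuring 0.99 Å at the product end of the path.

For progress, a convention: the charges are IAO charges and the bond orders are of Wiberg's kind, in the IAO basis, at B3LYP-D3(BJ)/def2-SVP. Take the hydrogen's two bonds now. H6-O7 has covered 46% of the way to its product bond order at the transition state, and H6-C6 has covered 51% of the way to its product bond order. Along the path H6-C6 and H6-O7 change together. And the bond to nitrogen? C8-N1 has covered 81% of the way to its product bond order at the transition state. The bond order of H6-C6 at the transition state, 0.47, is larger than that of C8-N1, 0.16. How does the path look as a whole? The path has a single stage, and the saddle point is central. On average the three forming and breaking bonds stand at 60% of their change in bond order at the transition state.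

Which atoms change their charge on the way to the saddle point? N1 carries 0.55 e on N1 at the reactant end of the path and then 0.24 e on N1 at the transition state. H6 carries 0.12 e on H6 at the reactant end of the path and then 0.26 e on H6 at the transition state.

How high is the saddle point, and where does the step end? The level is M06-2X/def2-TZVP//B3LYP-D3(BJ)/def2-SVP in the gas phase, the energies are given in electronic energy and a barrier is counted from the reactant at its lowest located minimum, unless something else is named. In the calculation, level after level on the same structures (the saddle point and the minima on both sides, from B3LYP-D3(BJ)/def2-SVP), the barrier in electronic energy above the reactant at its lowest located minimum in the gas phase reads 42.7 kcal/mol at B3LYP-D3(BJ)/def2-SVP, 40.6 kcal/mol at B3LYP-D3(BJ)/def2-TZVP, 52.2 kcal/mol at M06-2X/6-31G(d), 48.5 kcal/mol at ωB97X-D/def2-SVP and 48.9 kcal/mol at M06-2X/def2-TZVP. For the end of the step, the calculation gives a reaction energy that comes to 19.2 kcal/mol between the separate, relaxed molecules of the two sides, in electronic energy at M06-2X/def2-TZVP//B3LYP-D3(BJ)/def2-SVP in the gas phase.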